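`N[C:3](=O)[N:7]1[CH2:5][CH2:6]1`

Reacting atoms first, as drawn: N7 is the nitrogen of an aziridine ring, C5 and C6 are the two methylene carbons of that ring, and C3 is a carbonyl carbon that sits on N7 and also carries an amino group: `N[C:3](=O)[N:7]1[CH2:5][CH2:6]1>>N[C:3](=O)[CH2:6][N:7]=[CH2:5]`. The class of this step gathers steps that start from one molecule, drawn from two public data sets and recomputed alike, in each of which, as here, a carbon-carbon bond forms, a carbon-carbon bond breaks, a carbon-nitrogen bond breaks and a carbon-nitrogen single bond becomes a double bond. For the class it counts which bonds change and which of them share an atom, nothing else in the molecule; no member has more than 10 non-hydrogen atoms.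

C5 and C6 carry two hydrogens each and nothing else beyond the ring, and N7 carries no hydrogen. The carbonyl oxygen and the amino nitrogen are the other two neighbours of C3, and neither of them is a ring atom. Four bonds change. C5-C6 breaks, and that opens the ring between its two carbons. C3-N7 breaks, which takes the carbonyl carbon off the nitrogen. C3-C6 forms, joining the carbonyl carbon to a methylene carbon. N7-C5 rises to a double bond. New in the product is an open chain ending in an imine: C5 is a terminal methylene on N7, N7 now bears C5 and C6 alone, and C6 bears N7, C3 and its two hydrogens.

The geometries come from B3LYP-D3(BJ)/def2-SVP; the barriers, electronic energies in the gas phase, count from the minimum at the reactant end of the path. -2.1 kcal/mol: by so much this step's barrier moves from B3LYP-D3(BJ)/def2-SVP, 80.8 kcal/mol, to ωB97M-V/def2-TZVP, 78.7 kcal/mol. The class's own record, 162 steps computed alike: a median move of +2.0 kcal/mol, eight of ten from -2.4 kcal/mol to +4.5 kcal/mol: this step lies inside that span. The class's median move, +2.0 kcal/mol, is smaller than the allowance, so it is the allowance that counts; for a next step computed alike expect the barrier at ωB97M-V/def2-TZVP within 4.4 kcal/mol of its barrier at B3LYP-D3(BJ)/def2-SVP plus the class's median: eight of ten or more of the counted steps lay inside. With nothing added this step's barriers at B3LYP-D3(BJ)/def2-SVP and at ωB97M-V/def2-TZVP lie 2.1 kcal/mol apart; the class's median added gives a sum of 82.8 kcal/mol, 4.1 kcal/mol away: within the allowance; on this step the median added makes the miss larger, not smaller. This step is itself among the 162 steps counted.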